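How high is the barrier of the step `Clc1ccc([N:4]=[N+:6]=[N-:7])cc1.Cl[C:2]#[CH:3]>>Clc1ccc(-[n:4]2[n:6][n:7][c:2](Cl)[cH:3]2)cc1`, and what happens to that figure when the kind of energy and the starting point of the count are changed?

N4 of the azide carries the para-chlorophenyl ring, N6 stands in the middle of the nitrogen chain with a positive formal charge, and N7 is the terminal nitrogen with a negative formal charge. In the alkyne, C2 carries the chlorine and C3 carries the hydrogen. Two bonds must form, N4-C3 and N7-C2. The product holds a five-membered ring of three nitrogens and two carbons, with the aryl group on one nitrogen and the chlorine on one carbon. As drawn, from left to right, this step is a 1,3-dipolar cycloaddition of an azide to an alkyne.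

The forecaster reasoned that the azide would have to bend and that both partners would have to distort before the two bonds could form. It thought the chlorine on the alkyne would bring the barrier down somewhat from that of a plain alkyne. The forecaster expected a strongly negative reaction energy because two pi bonds would be traded for two sigma bonds and an aromatic ring would be created.

An answer in figures needs a convention: unless something else is named, barriers are counted from the separated molecules and given in electronic energy, in the gas phase, at ωB97M-V/def2-TZVP//B3LYP-D3(BJ)/def2-SVP. The calculation gives a barrier of 21.4 kcal/mol at ωB97M-V/def2-TZVP//B3LYP-D3(BJ)/def2-SVP in the gas phase, in electronic energy, above the separated molecules. The blind forecast of 24.0 kcal/mol for the barrier in electronic energy above the separated molecules at ωB97M-V/def2-TZVP//B3LYP-D3(BJ)/def2-SVP in the gas phase was 2.6 kcal/mol too high.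

Next on the ladder of energies stands a barrier of 21.9 kcal/mol at ωB97M-V/def2-TZVP//B3LYP-D3(BJ)/def2-SVP in the gas phase, in electronic energy with zero-point energy, above the separated molecules. Enthalpy comes after it, with a barrier of 21.4 kcal/mol at ωB97M-V/def2-TZVP//B3LYP-D3(BJ)/def2-SVP in the gas phase, in enthalpy, above the separated molecules. The free energy of activation is the enthalpy of activation minus the temperature times the entropy of activation, taken between the starting point and the saddle point. The harmonic treatment brings a barrier of 32.4 kcal/mol at ωB97M-V/def2-TZVP//B3LYP-D3(BJ)/def2-SVP in the gas phase, in free energy (harmonic, 1 atm), above the separated molecules. Treating the low modes apart leads to a barrier of 33.2 kcal/mol at ωB97M-V/def2-TZVP//B3LYP-D3(BJ)/def2-SVP in the gas phase, in free energy (low modes after Grimme, 1 atm), above the separated molecules. The standard state is the remaining choice, and it brings a barrier of 30.5 kcal/mol at ωB97M-V/def2-TZVP//B3LYP-D3(BJ)/def2-SVP in the gas phase, in free energy (harmonic, 1 M), above the separated molecules beside a barrier of 31.4 kcal/mol at ωB97M-V/def2-TZVP//B3LYP-D3(BJ)/def2-SVP in the gas phase, in free energy (low modes after Grimme, 1 M), above the separated molecules.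

All of these barriers start from the separated molecules. The second possible zero is the complex that the two partners form. From that complex the path shows a barrier of 24.6 kcal/mol at ωB97M-V/def2-TZVP//B3LYP-D3(BJ)/def2-SVP in the gas phase, in electronic energy, above the complex of the two partners. The same zero carries a barrier of 26.2 kcal/mol at ωB97M-V/def2-TZVP//B3LYP-D3(BJ)/def2-SVP in the gas phase, in free energy (low modes after Grimme, 1 atm), above the complex of the two partners. How far apart do the two zeros lie? Counted from the complex of the two partners the barrier in electronic energy at B3LYP-D3(BJ)/def2-SVP in the gas phase is 4.4 kcal/mol higher than counted from the separated molecules. Keep basis-set superposition in mind: with a double-zeta basis, partners that sit close use each other's basis functions, so the complex and the saddle point both come out a few kcal/mol too low relative to the separated molecules.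

Where does the step lead? The path gives a reaction energy of -70.1 kcal/mol at B3LYP-D3(BJ)/def2-SVP in the gas phase, in electronic energy, between the minima at the two ends of the path. It also shows a reaction energy of -72.7 kcal/mol at ωB97M-V/def2-TZVP//B3LYP-D3(BJ)/def2-SVP in the gas phase, in electronic energy, between the minima at the two ends of the path. The separated molecules give a reaction energy of -75.8 kcal/mol at ωB97M-V/def2-TZVP//B3LYP-D3(BJ)/def2-SVP in the gas phase, in electronic energy, between the separate, relaxed molecules of the two sides. The blind forecast of -66.0 kcal/mol for the reaction energy in electronic energy between the separate, relaxed molecules of the two sides at ωB97M-V/def2-TZVP//B3LYP-D3(BJ)/def2-SVP in the gas phase was 9.8 kcal/mol too high.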